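What is the barrier of the step `CC(=O)O/[CH:9]=[CH:3]/[CH2:7][N:1]=[N+:8]=[N-:5]>>CC(=O)O[C@H:9]([CH:3]=[CH2:7])[N:5]=[N+:8]=[N-:1]`, and which number does each kind of energy give for it?

C9 carries the oxygen of the acetate ester and one hydrogen, and it is doubly bonded to C3. C3 is joined to C7, a methylene carbon that holds the azide chain through N1; the chain runs from N1 over N8 to the terminal N5. In the product N5 is bound to C9, which keeps the ester oxygen and becomes a stereocentre, and C7 is a terminal methylene carbon. So N5-C9 forms and N1-C7 breaks, while C3-C9 drops to a single bond and C7-C3 rises to a double bond. The three nitrogen atoms stay joined in one chain, with its ends exchanged.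

The step drawn here, read from left to right, is a [3,3]-sigmatropic shift of an allylic azide (Winstein rearrangement).

The drawing leaves two matters open. How high does the saddle point between the two ends stand above the reactant? What does each term beyond the bare electronic energy do to that figure?

Energies are given in electronic energy at ωB97M-V/def2-TZVP//B3LYP-D3(BJ)/def2-SVP in the gas phase, unless something else is named, and a barrier is counted from the reactant at its lowest located minimum. From the bare electronic energy the calculation arrives at a barrier in electronic energy above the reactant at its lowest located minimum at ωB97M-V/def2-TZVP//B3LYP-D3(BJ)/def2-SVP in the gas phase that comes to 26.4 kcal/mol.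

Zero-point energy is the first term to enter, and it brings a barrier in electronic energy with zero-point energy above the reactant at its lowest located minimum at ωB97M-V/def2-TZVP//B3LYP-D3(BJ)/def2-SVP in the gas phase that comes to 25.1 kcal/mol. On the same question, going from electronic energy to electronic energy with zero-point energy at B3LYP-D3(BJ)/def2-SVP in the gas phase lowers the barrier, counted from the reactant at its lowest located minimum, by 1.3 kcal/mol.

Thermal terms come next, and the enthalpy scale offers a barrier in enthalpy above the reactant at its lowest located minimum at ωB97M-V/def2-TZVP//B3LYP-D3(BJ)/def2-SVP in the gas phase that comes to 24.7 kcal/mol.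

Free energy is the next scale, and the harmonic treatment gives a barrier in free energy (harmonic, 1 atm) above the reactant at its lowest located minimum at ωB97M-V/def2-TZVP//B3LYP-D3(BJ)/def2-SVP in the gas phase that comes to 26.6 kcal/mol. Going from electronic energy to free energy (harmonic, 1 atm) at B3LYP-D3(BJ)/def2-SVP in the gas phase moves the barrier, counted from the reactant at its lowest located minimum, by 0.2 kcal/mol, which counts as about the same.

How the low modes are handled is the next choice, and the treatment after Grimme yields a barrier in free energy (low modes after Grimme, 1 atm) above the reactant at its lowest located minimum at ωB97M-V/def2-TZVP//B3LYP-D3(BJ)/def2-SVP in the gas phase that comes to 26.0 kcal/mol.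

The standard state of a free energy for a dissolved species is the reference concentration to which that free energy is referred, just as a gas is referred to a reference pressure. Referred to concentration, the harmonic treatment gives a barrier in free energy (harmonic, 1 M) above the reactant at its lowest located minimum at ωB97M-V/def2-TZVP//B3LYP-D3(BJ)/def2-SVP in the gas phase that comes to 26.6 kcal/mol. The treatment after Grimme, on that same reference, gives a barrier in free energy (low modes after Grimme, 1 M) above the reactant at its lowest located minimum at ωB97M-V/def2-TZVP//B3LYP-D3(BJ)/def2-SVP in the gas phase that comes to 26.0 kcal/mol.

Where does the step lead?

The path shows a reaction energy of 0.3 kcal/mol in electronic energy between the minima at the two ends of the path at B3LYP-D3(BJ)/def2-SVP in the gas phase.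

The step closes on a reaction energy of -1.5 kcal/mol in electronic energy between the minima at the two ends of the path at ωB97M-V/def2-TZVP//B3LYP-D3(BJ)/def2-SVP in the gas phase.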